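One bond has to break in `CCOC(=O)[C:1]1=[CH:6][C:2](=O)[C:9]1(C)C>>CCOC(=O)[C:1]([CH:6]=[C:2]=O)=[C:9](C)C`: C2-C9. No bond is drawn between two atoms that were unbonded in the reactant. C2-C6 rises to a double bond, C1-C9 rises to a double bond, and C6-C1 drops to a single bond.

As drawn, from left to right, this step is an electrocyclic ring opening of a cyclobutenone to a vinylketene.

What do the two ends look like? The reactant `CCOC(=O)[C:1]1=[CH:6][C:2](=O)[C:9]1(C)C` holds a four-membered ring. Its atoms, read around the ring, are C1, C6, C2 and C9. C1 carries the ethyl ester group and is double-bonded to C6. C2 carries the carbonyl oxygen, and C9 carries two methyl groups. The ring closes through the bond from C9 to C2, the bond that has to go.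

The product `CCOC(=O)[C:1]([CH:6]=[C:2]=O)=[C:9](C)C` is an open chain. C1 still carries the ester group, and it is now double-bonded to C9, which still carries both methyl groups. C6 stands between C1 and C2. C2 has double bonds to C6 and to its oxygen, and this makes it the central carbon of the ketene unit. The carbon skeleton keeps all its atoms, and the drawn double bond of the ring has moved from C1 and C6 to C1 and C9.

What does the energy do as the ring bond opens, and how can that bond be followed? What follows is electronic energy at B3LYP-D3(BJ)/def2-SVP in the gas phase wherever nothing else is named, with each barrier counted from the minimum at the reactant end of the path. Bond orders are Wiberg bond orders in the IAO basis. The pair of atoms to watch along the path is C2 and C9. Their bond is the one that breaks, and each point of the path can be read by its length and its bond order.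

At 4% of the stretch of the path in which the bonds change the electronic energy at B3LYP-D3(BJ)/def2-SVP in the gas phase is 12.7 kcal/mol above the minimum at the reactant end of the path, with C2-C9 at 1.67 Å (bond order 0.84).

Where on the stretch does C2-C9 reach the midpoint of its change? C2-C9 is half changed at 46% of the stretch of the path in which the bonds change.

Where does the transition state lie on that same stretch? The transition state comes at 51% of that stretch. Judged by how far the bond changes have come, the transition state is central.

How high is this saddle point? For its height the calculation has a barrier of 27.4 kcal/mol in electronic energy above the minimum at the reactant end of the path at B3LYP-D3(BJ)/def2-SVP in the gas phase, and beside it stands a barrier of 31.4 kcal/mol in electronic energy above the minimum at the reactant end of the path at ωB97M-V/def2-TZVP//B3LYP-D3(BJ)/def2-SVP in the gas phase.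

In how many stages do the bonds change? Along the path the bonds change in one stage.

What is left to look at on the far side of the saddle point? The same pair of atoms, C2 and C9, now on the descent toward the open chain.

At 76% of the stretch of the path in which the bonds change the electronic energy at B3LYP-D3(BJ)/def2-SVP in the gas phase is 22.2 kcal/mol above the minimum at the reactant end of the path, with C2-C9 at 2.34 Å (bond order 0.17). At 76% of that stretch the path is not yet at its end: the energy there lies 26.0 kcal/mol above the minimum at the product end of the path. The step has a reaction energy of -3.8 kcal/mol in electronic energy between the minima at the two ends of the path at B3LYP-D3(BJ)/def2-SVP in the gas phase.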